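`[H]/N=[C:5](/C)[O:3]C(C)(C)C.C[CH3:2]`

How high is the barrier of this step, and what margin do I keep on a further step of the same sort?

The bonds of this step change in a ring of four atoms at the saddle point, C2, H2, O3 and C5, and the reaction as drawn is `[H]/N=[C:5](/C)[O:3]C(C)(C)C.C[CH3:2]>>[H]/N=[C:5](/C)[CH2:2]C.CC(C)(C)[OH:3]`.

Sorted by what happens to the bonds, this step stands with steps that start from two molecules, from a public data set, recomputed at one level, in which likewise a carbon-carbon bond forms, a hydrogen-oxygen bond forms, a carbon-hydrogen bond breaks and a carbon-oxygen bond breaks. The class takes in which changing bonds share an atom and leaves out all else in a structure; in size the members go up to 10 non-hydrogen atoms.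

Let us take the drawing one molecule at a time. One partner is tert-butyl acetimidate. Its C5 has three neighbours: a methyl group, O3 by a single bond, and a nitrogen by a double bond. That nitrogen carries one hydrogen. O3 has two neighbours as drawn, C5 and the central carbon of a tert-butyl group, and it carries no hydrogen. The other partner is ethane, which has neither a multiple bond nor any atom besides carbon and hydrogen. C2 is one of its two carbons, and it holds H2, two further hydrogens and the methyl group that makes up the rest of the molecule.

The four ring atoms at the saddle point come two from each molecule: C5 and O3 from the acetimidate, C2 and H2 from ethane. Four bonds change in this one step. On the ethane side, H2-C2 breaks. On the acetimidate side, O3-C5 breaks. Across the two molecules, C2-C5 forms and O3-H2 forms. In the products, C5 bears an ethyl group through C2, which gives an imine, and O3 bears the former H2, which gives tert-butanol.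

The two barriers told here count from the separated molecules; in this class two molecules meet at the saddle point; all at B3LYP-D3(BJ)/def2-SVP in the gas phase, the geometries and harmonic frequencies too. At absolute zero the vibrations still hold energy, the zero-point energy; its change up to the saddle point corrects the electronic barrier. This step's barrier goes from 78.4 kcal/mol in electronic energy to 74.6 kcal/mol with zero-point energy: by -3.8 kcal/mol. Four in five of 71 counted steps of the class show a correction from -4.0 kcal/mol to -2.1 kcal/mol, median -3.0 kcal/mol; this step's correction lies inside that range. To estimate a further step of this class, take 3.0 kcal/mol off its electronic barrier and expect to be within 1.0 kcal/mol, as for at least four in five counted steps. 78.4 kcal/mol less 3.0 kcal/mol leaves 75.4 kcal/mol; computed: 74.6 kcal/mol; the gap, 0.8 kcal/mol, lies inside the margin.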